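The forecaster thought at once of a ring closure between a four-carbon unit and a two-carbon unit. That much can be read off the drawings. Partner A is `[CH2:1]=[CH:8][C:5](=[CH2:6])[Si](C)(C)C`, which bears C1, C5, C6 and C8, and partner B is `[CH2:2]=[CH:3][N+](=O)[O-]`, which bears C2 and C3. In partner A the trimethylsilyl group sits on C5, and C5 is joined to C6 on one side and to C8 on the other, with C1 at the outer end. In partner B the nitro group sits on C3, and C2 is the bare methylene end. Two new bonds are needed to reach the product `C[Si](C)(C)[C:5]1=[CH:8][CH2:1][CH2:2][C@@H:3]([N+](=O)[O-])[CH2:6]1`. C1-C2 forms and C6-C3 forms. Inside the new six-membered ring of the product, C8-C5 rises to a double bond. C1-C8 drops to a single bond, C5-C6 drops to a single bond, and C2-C3 drops to a single bond as well.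

The forecaster reasoned that the nitro group would pull electron density out of partner B. It thought that the barrier should therefore come out fairly low for a neutral pair of molecules with no catalyst. The forecaster assumed that the silyl group would add some push from the side of partner A. It reasoned that the price of bringing two free molecules into one would already be included in its figure for the barrier.

On the geometry, the forecaster argued that the unsubstituted end of partner B should be the place where electrons are wanted. It expected the bond at that end to be the tighter of the two at the saddle point, and it expected the bond to the nitro-bearing carbon to be the more stretched. Both contacts should, to the forecaster, still be clearly beyond an ordinary single bond. The forecaster judged that a strongly product-favoured ring closure of this polarised kind would have an early transition state.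

Now to the optimised saddle point on the exo approach, where the reacting atoms form a ring of six atoms. It is a proper saddle point with a single imaginary frequency of 437i cm-1. At the bare end of partner B the structure has C1-C2 at 2.14 Å at the transition state. The forecast of 2.15 Å for C1-C2 came out 0.01 Å too long, which counts as a hit. For reference, the finished ring has C1-C2 at 1.54 Å at the product end of the path.

At the nitro-bearing carbon the same structure has C6-C3 at 2.43 Å at the transition state. For this second contact, the forecast of 2.55 Å for C6-C3 came out 0.12 Å too long, which counts as a hit. Once the ring is closed the calculation finds C6-C3 at 1.55 Å at the product end of the path.

How much electron density has moved between the two molecules at this point? A word on bookkeeping is needed here: charges are IAO charges and bond orders are Wiberg bond orders in the IAO basis, at B3LYP-D3(BJ)/def2-SVP. By that count, partner A has given up 0.14 e of charge at the transition state, and partner B has taken up 0.14 e of charge at the transition state.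

How far has the bonding come? The two new contacts carry a C1-C2 bond order of 0.40 at the transition state and a C6-C3 bond order of 0.25. The old double bond of partner B is left with a C2-C3 bond order of 1.49, while the bond in the middle of partner A has a C8-C5 bond order of 1.31. On average the two forming bonds stand at 33% of their change in bond order. Along the path the bonds change in one stage. As to where the saddle point lies along the way, the blind forecast that the transition state would be early holds: the saddle point is early.

That leaves the energies. The convention is this: unless something else is named, an energy here is a free energy (low modes after Grimme, 1 M) at ωB97M-V/def2-TZVP on geometries from B3LYP-D3(BJ)/def2-SVP in the gas phase, and a barrier is counted from the separated molecules. The ring closure as a whole comes with a reaction energy in free energy (low modes after Grimme, 1 M) between the separate, relaxed molecules of the two sides at ωB97M-V/def2-TZVP//B3LYP-D3(BJ)/def2-SVP in the gas phase that comes to -35.7 kcal/mol. To get over the top, the pair of molecules faces a 27.8 kcal/mol barrier in free energy (low modes after Grimme, 1 M) above the separated molecules at ωB97M-V/def2-TZVP//B3LYP-D3(BJ)/def2-SVP in the gas phase. Set against that figure, the blind forecast of 16.5 kcal/mol for the barrier in free energy (low modes after Grimme, 1 M) above the separated molecules at ωB97M-V/def2-TZVP//B3LYP-D3(BJ)/def2-SVP in the gas phase came out 11.3 kcal/mol too low.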